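What could the forecaster see, and what not? It saw the two reactants, `[O:3]=[CH2:5]` and `C[CH2:1][CH:9](CN)[OH:6]`, the two products, `NC[CH:9]=[O:6]` and `C[CH2:1][CH2:5][OH:3]`, and which bonds change. It saw no energy, no length and no bond order from the calculation.

What do the drawn structures say? C1 is a methylene carbon of the ethyl group that sits on the carbinol carbon C9. C9 also carries the aminomethyl group and the hydroxyl oxygen O6, which bears H6. In the products C1 is bonded to C5, the former carbonyl carbon, and the former H6 sits on O3. So C5-C1 forms and O3-H6 forms, while C1-C9 breaks and H6-O6 breaks. C9-O6 rises to a double bond, and C5-O3 drops to a single bond. The six reacting atoms C1, C9, O6, H6, O3 and C5 form a ring.

How high did the forecaster think the barrier would be? The forecaster reasoned that C1 is a saturated carbon with no pi system to assist its transfer. It pictured C1 bound partly to both C9 and C5 at the saddle point, and it judged that arrangement to be very costly. Some relief was expected from the attraction between the two partners. The aminomethyl group was expected to change little.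

What did it think of the two carbon-carbon distances? Both should be long, the forecaster argued. It reasoned that a mildly energy-releasing step might make the breaking bond the shorter one. It also assumed that the carbon transfer would be nearly symmetric, so it expected the two lengths to lie close to each other. From this the forecaster concluded that the transition state would be central.

The energies are electronic energies at B3LYP-D3/TZVP in the gas phase, each side as the set optimised it, each molecule on its own: the energies and the saddle point come from the RGD1 data set, which assigned the saddle point to this reaction with a trained classifier and reports no path followed from it at a DFT level. Ours are the bond orders (Wiberg, IAO basis) and the IAO charges, at B3LYP-D3(BJ)/def2-SVP on the set's geometries.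

How long is the forming carbon-carbon bond at the saddle point? The optimised structure has C5-C1 at 2.17 Å at the transition state. On this length, the forecast of 2.20 Å for C5-C1 was 0.03 Å too long, which counts as a hit.

And the breaking one? The same structure shows C1-C9 at 2.26 Å. The forecast of 2.15 Å for C1-C9 was 0.11 Å too short, which counts as a hit. But the guess that the breaking bond might be the shorter one did not hold: C1-C9 is longer than C5-C1.

Where does the hydrogen sit between its two oxygens? The geometry places H6-O6 at 1.11 Å and O3-H6 at 1.29 Å.

How far has each bond changed? For the carbon pair, C5-C1 has made 45% of its change in bond order, and C1-C9 has made 60% of its change in bond order. For the hydrogen, O3-H6 has made 39% of its change in bond order, and H6-O6 has made 41% of its change in bond order. At the transition state, O3-H6 is less advanced than C1-C9, and at the transition state, H6-O6 is less advanced than C1-C9. The two carbonyl bonds of the ring show a C9-O6 bond order of 1.37 at the transition state and a C5-O3 bond order of 1.45. On average the four forming and breaking bonds stand at 46% of their change in bond order, with a synchronicity of 0.90 at the transition state. As to the position of the saddle point, the blind forecast that the transition state would be central holds: the transition state is central.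

What do the two sides differ by in energy? The calculation gives a -2.9 kcal/mol reaction energy. The way back has a reverse barrier above the separate products that comes to 65.0 kcal/mol.

How high is the forward climb? It comes out as a barrier of 62.1 kcal/mol above the separate reactants. Here the blind forecast of 78.0 kcal/mol for the barrier was 15.9 kcal/mol too high.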